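`CC(=O)OC[n:5]1[n:1][n:9][c:8](-c2ccccc2)[n:6]1`

Groups first. N5 carries the only substituent on a ring nitrogen: a methylene whose other bond goes to the oxygen of an acetate ester, so an acetoxymethyl group, with the ester carbonyl and its methyl end beyond that oxygen. C8, the lone ring carbon, carries a phenyl group directly. N1, N9 and N6 carry no group at all. The drawn tetrazole is a five-membered ring with four nitrogens and one carbon, and it bears no formal charge. Ring order, worth writing down: N5, N1, N9, C8, N6, and back to N5. So N5 has N1 and N6 as ring neighbours, and C8 has N9 and N6. N6 stands between the two substituted atoms, and N1 and N9 are the adjacent pair on the opposite side.

The step as drawn: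

`CC(=O)OC[n:5]1[n:1][n:9][c:8](-c2ccccc2)[n:6]1>>CC(=O)OC[N-:5][N+:6]#[C:8]c1ccccc1.[N:1]#[N:9]`

As drawn, from left to right, this step is a loss of dinitrogen from a 2,5-disubstituted tetrazole to a nitrile imine.

Now the account, atom by atom. Two bonds break: C8-N9 and N5-N1. No bond forms between atoms that were apart in the reactant. Those two breaks lift N1 and N9 out of the ring as one unit, and that unit leaves as free dinitrogen, where N1-N9 rises to a triple bond. What stays behind is an open chain running from C8 through N6 to N5. In that chain C8-N6 rises to a triple bond.

Neighbour counts, as a check on the drawing. C8 has three neighbours on the left (N9, N6 and the phenyl carbon) and two on the right (N6 and the phenyl carbon). N5 also goes from three neighbours to two, keeping N6 and the methylene. N1 and N9 end up bonded only to each other. N6 keeps the same two neighbours on both sides.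

Formal charges appear only on the right: N6 carries the plus and N5 the minus, and the chain stays neutral overall. The phenyl group stays on C8 and the acetoxymethyl group stays on N5, so the minus sits on the atom bearing the methylene, and the carbon end of the chain bears the phenyl ring. The ester group is drawn identically on both sides.

Energies are electronic, at B3LYP-D3(BJ)/def2-SVP in the gas phase, counted from the minimum at the reactant end of the path; how far a bond has come means the share made of its change in Wiberg bond order between the path's two ends.

The barrier comes to 39.4 kcal/mol, the reaction energy to +18.0 kcal/mol.

The saddle point has C8-N9 at 1.82 Å (bond order 0.51) and N5-N1 at 2.13 Å (bond order 0.35).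

67%: so far, on the mean, the two breaking bonds have come at the saddle point; over 74 steps of the class, computed alike, the median is 68%, and the middle eight tenths run from 67% to 71%: this step lies at the lower edge of that span, within a point of its end.

These steps split at their median reaction energy, +20.4 kcal/mol: the less uphill half has its saddle points at a median of 68%, the other half at 69%: within a point of each other: in this class the two halves do not part; this step is of the less uphill half.

Beside two other classes computed alike, from the most downhill on, each with its median reaction energy and the median of how far the bonds have come at its saddle points: a 1,3-dipolar cycloaddition of a sulfine (a thiocarbonyl oxide) to an alkyne, 405 steps: -57.5 kcal/mol, 30%; a loss of carbon dioxide from a beta-lactone ([2+2] cycloreversion to an alkene), 142 steps: -14.7 kcal/mol, 59%; this step's class, 74 steps: +20.4 kcal/mol, 68%.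

Within 3 points of the median of this step's class: there lie eight of ten or more of its steps, and so much a next step of the class has to allow for. At the more reliable ωB97M-V/def2-TZVP the median reaction energy for the 1,3-dipolar cycloaddition of a sulfine to an alkyne would be about -50 kcal/mol in place of -57.5 kcal/mol.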